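`O[C@@H]1C[C@@H:7]1[CH2:9][OH:4]>>OC1C[CH2:7]1.[O:4]=[CH2:9]` Of the atoms that take part, is it the ring carbon bearing the hydroxymethyl group whose charge becomes more negative than any other on the way to the transition state? As drawn, the reactant `O[C@@H]1C[C@@H:7]1[CH2:9][OH:4]` is a cyclopropane ring with a hydroxyl group on one carbon and a hydroxymethyl group on the neighbouring one; the products are cyclopropanol, `OC1C[CH2:7]1`, and formaldehyde, `[O:4]=[CH2:9]`. C7-H4 forms, while O4-H4 and C9-C7 break. In the calculation, at the product end of the path the product molecules lie side by side in one complex.

Reactant end of the path, transition state, product end: in that order, the named atoms' IAO charges, at B3LYP-D3(BJ)/def2-SVP, in e: H4 0.34, 0.39, 0.16; O4 -0.54, -0.63, -0.36; C9 -0.02, 0.13, 0.16; C7 -0.14, -0.33, -0.27. C7 is the ring carbon from which the hydroxymethyl group departs and to which the hydroxyl hydrogen H4 is delivered, and on the way to the transition state C7 has become more negative by 0.19 e: the largest such shift among the named atoms. C9 is the methylene carbon of the side chain, bonded to the ring on one side and to the oxygen O4 on the other, and it becomes the carbon of formaldehyde; among the named atoms C9 has become more positive by 0.15 e on the way to the transition state, more than any other. Taken together, the named atoms bear more charge, whatever its sign, at the transition state than at either end of the path.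

Again reactant end, transition state, product end of the path: the Wiberg orders (IAO basis, at B3LYP-D3(BJ)/def2-SVP) of the bonds that change: C7-H4 0.00, 0.33, 0.94; O4-H4 0.85, 0.21, 0.01; C9-C7 0.99, 0.47, 0.00; O4-C9 0.99, 1.22, 1.97. The reacting atoms H4, O4, C9 and C7 close a ring of four atoms at the transition state, in which the hydrogen of the side-chain hydroxyl group lies between its oxygen and the ring carbon; of the bonds that form or break, O4-H4, which breaks, has come furthest at the transition state, 76% of its change in bond order, and C7-H4, which forms, least, 35%. The Wiberg orders of an atom's own changing bonds, summed at the reactant end of the path, then at the transition state, then at the product end: C7 (C7-H4 and C9-C7): 0.99, 0.80, 0.94, with its lowest value at the transition state; C9 (C9-C7 and O4-C9): 1.98, 1.69, 1.97, with its lowest value at the transition state. For this splitting of the side chain from the cyclopropane ring the calculation gives a barrier in electronic energy above the minimum at the reactant end of the path at ωB97M-V/def2-TZVP//B3LYP-D3(BJ)/def2-SVP in the gas phase that comes to 92.4 kcal/mol.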